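Student: One saddle point seems to come with many quoted barriers, so which number is "the barrier" of this step?

Tutor: Let us start from the drawing: `C/[N+:2]([CH2-:1])=[CH:7]/[C:4](C)=O.C[C:9](CC#N)=[CH2:3]>>C[N:2]1[CH2:1][C@@:9](C)(CC#N)[CH2:3][C@H:7]1[C:4](C)=O`. In the molecule with the formal charges, N2 bears the positive charge and a methyl group. N2 is bonded to C1, a methylene end with the negative charge, and to C7, which carries an acetyl group through C4. In the alkene, C3 is a terminal methylene, while C9 holds a methyl group and a cyanomethyl group. Two bonds form, C7-C3 and C1-C9, and C3-C9 and N2-C7 each drop to a single bond. The product on the right has a five-membered ring containing one nitrogen. The step drawn here, read from left to right, is a 1,3-dipolar cycloaddition of an azomethine ylide to an alkene. The saddle point we are discussing has the endo shape, with the acetyl carbonyl group s-cis to the N2-C7 double bond.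

Two questions are open. How high does this saddle point stand above the two separated molecules? How does that figure move as we change what is counted? Everything below belongs to one and the same saddle point.

Let us fix the setting, unless another is named: electronic energy, ωB97M-V/def2-TZVP//B3LYP-D3(BJ)/def2-SVP, the gas phase, with a barrier measured from the separated molecules. The calculation gives a barrier of 6.5 kcal/mol in electronic energy above the separated molecules at ωB97M-V/def2-TZVP//B3LYP-D3(BJ)/def2-SVP in the gas phase. With zero-point energy included, the saddle point stands at a barrier of 8.0 kcal/mol in electronic energy with zero-point energy above the separated molecules at ωB97M-V/def2-TZVP//B3LYP-D3(BJ)/def2-SVP in the gas phase.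

The enthalpy of activation is the enthalpy of the transition state minus that of the separated reactants, with thermal motion included. For this step, the enthalpy entry is a barrier of 7.4 kcal/mol in enthalpy above the separated molecules at ωB97M-V/def2-TZVP//B3LYP-D3(BJ)/def2-SVP in the gas phase.

Free energy comes next, and the harmonic treatment places the saddle point at a barrier of 21.3 kcal/mol in free energy (harmonic, 1 atm) above the separated molecules at ωB97M-V/def2-TZVP//B3LYP-D3(BJ)/def2-SVP in the gas phase. Handling the low modes after Grimme leads to a barrier of 21.8 kcal/mol in free energy (low modes after Grimme, 1 atm) above the separated molecules at ωB97M-V/def2-TZVP//B3LYP-D3(BJ)/def2-SVP in the gas phase. The last choice on our list is the standard state. The harmonic treatment now yields a barrier of 19.4 kcal/mol in free energy (harmonic, 1 M) above the separated molecules at ωB97M-V/def2-TZVP//B3LYP-D3(BJ)/def2-SVP in the gas phase. With the low modes after Grimme, the same standard state yields a barrier of 20.0 kcal/mol in free energy (low modes after Grimme, 1 M) above the separated molecules at ωB97M-V/def2-TZVP//B3LYP-D3(BJ)/def2-SVP in the gas phase.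

Now to where the step leads. The step has a -48.4 kcal/mol reaction energy in electronic energy between the minima at the two ends of the path at ωB97M-V/def2-TZVP//B3LYP-D3(BJ)/def2-SVP in the gas phase. The step has a -40.5 kcal/mol reaction energy in electronic energy between the minima at the two ends of the path at B3LYP-D3(BJ)/def2-SVP in the gas phase.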